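The question: how high is the barrier of the step `C[N:4]=[N+:5]=[N-:6].C[C:3]#[C:9]c1ccc(F)cc1>>C[n:4]1[n:5][n:6][c:3](C)[c:9]1-c1ccc(F)cc1`, and from where and at which level is that height counted?

The structures give the following. A methyl group sits on N4 of the azide, and N5 and N6 carry no further group. N5 stands between N4 and N6 with a positive formal charge, and N6 carries a negative one. C9-C3 is drawn as a triple bond. C3 bears a methyl group and C9 bears a fluorophenyl ring. Two bonds form, N4-C9 and N6-C3. The drawn product holds a five-membered ring of N4, N5, N6, C3 and C9, with the methyl group on N4 standing next to the fluorophenyl ring on C9.

As drawn, from left to right, this step is a 1,3-dipolar cycloaddition of an azide to an alkyne.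

From these structures one would expect a reaction with no strong help from either partner. The forecaster reasoned that neither partner carried a strongly activating group. It thought the fluorine too remote to change much. The aryl group should help the partial bond at C9 by conjugating with the triple bond, and the methyl group on C3 should offset much of that help. The forecaster concluded that this alkyne would stand at the upper end of the range it assumed for such barriers. For the energy of the whole step, the forecaster reasoned that one pi bond of the alkyne and one of the azide would be traded for two new sigma bonds and a new ring. It expected a strong release of energy slightly reduced by the neighbouring methyl and aryl groups on that ring.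

The level is ωB97M-V/def2-TZVP//B3LYP-D3(BJ)/def2-SVP in the gas phase, the energies are given in electronic energy and a barrier is counted from the separated molecules, unless something else is named.

The calculation gives this step a 20.5 kcal/mol barrier at ωB97M-V/def2-TZVP//B3LYP-D3(BJ)/def2-SVP in the gas phase, in electronic energy, above the separated molecules. Concerning the height of this barrier, the blind forecast of 26.0 kcal/mol for the barrier in electronic energy above the separated molecules at ωB97M-V/def2-TZVP//B3LYP-D3(BJ)/def2-SVP in the gas phase came out 5.5 kcal/mol too high.

The two partners also form a complex, and that minimum offers a second starting point for the count. From there the step has a 25.7 kcal/mol barrier at ωB97M-V/def2-TZVP//B3LYP-D3(BJ)/def2-SVP in the gas phase, in electronic energy, above the complex of the two partners. Counted from the complex of the two partners the barrier in electronic energy at B3LYP-D3(BJ)/def2-SVP in the gas phase is 7.0 kcal/mol higher than counted from the separated molecules. One caution: in a basis of this size each partner borrows the other's basis functions once the two are close, which lowers the complex and the transition state by a few kcal/mol against the separated molecules (basis-set superposition).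

The next thing to vary is the level of theory, with the structures left alone. Keeping the structures of the saddle point and of the minima on both sides as B3LYP-D3(BJ)/def2-SVP gave them, the barrier in electronic energy above the separated molecules in the gas phase is 15.0 kcal/mol at B3LYP-D3(BJ)/def2-SVP, 14.0 kcal/mol at B3LYP-D3(BJ)/6-31G(d), 18.8 kcal/mol at B3LYP-D3(BJ)/def2-TZVP, 18.9 kcal/mol at ωB97X-D/def2-SVP and 20.5 kcal/mol at ωB97M-V/def2-TZVP. Read as a shift, with B3LYP-D3(BJ)/def2-SVP as the reference, B3LYP-D3(BJ)/def2-TZVP//B3LYP-D3(BJ)/def2-SVP gives a barrier, counted from the separated molecules, that is 3.8 kcal/mol higher, in electronic energy in the gas phase. In the same way, with B3LYP-D3(BJ)/def2-SVP as the reference, ωB97X-D/def2-SVP//B3LYP-D3(BJ)/def2-SVP gives a barrier, counted from the separated molecules, that is 3.9 kcal/mol higher, in electronic energy in the gas phase.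

The step leads to the product `Cc1nnn(C)c1-c1ccc(F)cc1`. The step has a reaction energy of -67.9 kcal/mol at ωB97M-V/def2-TZVP//B3LYP-D3(BJ)/def2-SVP in the gas phase, in electronic energy, between the minima at the two ends of the path. It also has a reaction energy of -73.1 kcal/mol at ωB97M-V/def2-TZVP//B3LYP-D3(BJ)/def2-SVP in the gas phase, in electronic energy, between the separate, relaxed molecules of the two sides. The calculation further finds a reaction energy of -64.8 kcal/mol at B3LYP-D3(BJ)/def2-SVP in the gas phase, in electronic energy, between the minima at the two ends of the path. The blind forecast of -60.0 kcal/mol for the reaction energy in electronic energy between the separate, relaxed molecules of the two sides at ωB97M-V/def2-TZVP//B3LYP-D3(BJ)/def2-SVP in the gas phase came out 13.1 kcal/mol too high.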